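Question: for `CC[N:9]=[O:2].C[CH2:5][CH:3](C)[NH2:1]>>[H]/[N:1]=[CH:3]/C.CC[N:9]([OH:2])[CH2:5]C`, which bonds change, how far has each come at the saddle point, and how high is the barrier?

The structures as drawn come first. In the amine `C[CH2:5][CH:3](C)[NH2:1]`, C3 carries a methyl group, the amino nitrogen N1 and the ethyl group whose methylene carbon is C5. N1 carries H1. In the nitroso compound `CC[N:9]=[O:2]`, N9 carries an ethyl group and is double-bonded to O2. In the products C5 sits on N9 and the former H1 sits on O2, so C5-N9 forms and H1-O2 forms, while C3-C5 breaks and N1-H1 breaks. C3-N1 rises to a double bond, which gives the imine `[H]/N=C/C`, and N9-O2 drops to a single bond in `CCN(O)CC`. The reacting atoms form a ring of six atoms at the transition state.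

From the structures alone, the forecaster reasoned that handing a saturated alkyl carbon from one centre to another is intrinsically costly. It thought that C5 would overlap poorly with both partners and that no neighbouring pi system would help. The forecaster argued that the nitroso group should accept electrons readily and that the lone pair on N1 should push into the breaking bond. The forecaster concluded that both effects would trim the cost only somewhat. The forecaster judged that the alkyl transfer would define the top of the barrier, so C3-C5 should be strongly stretched there. It reasoned that H1 would turn acidic only as the amine fragment became iminium-like and that O2 would take up negative charge as C5 attacks N9. H1 was therefore expected to remain largely on N1 while pointing toward O2, so that C3-C5 would be further along than H1-O2.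

Bond orders (Wiberg, IAO basis) and IAO charges are ours, at B3LYP-D3(BJ)/def2-SVP on the geometries of the RGD1 data set. The saddle point and the energies are that set's own: electronic energies at B3LYP-D3/TZVP in the gas phase, each side as the set optimised it, each molecule on its own. The set assigned the saddle point to this reaction with a trained classifier, and it reports no path followed from it at a DFT level.

How long are the four bonds at the saddle point? The optimised structure has C5-N9 at 2.29 Å and H1-O2 at 1.55 Å and C3-C5 at 2.55 Å and N1-H1 at 1.07 Å at the transition state. On the breaking carbon-carbon bond: the forecast of 2.20 Å for C3-C5 is 0.35 Å shorter than the calculated value. For the contact between hydrogen and oxygen, the forecast of 1.60 Å for H1-O2 is 0.05 Å longer than the calculated value and counts as a hit.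

How far has each bond come? For the carbon transfer, C3-C5 has made 74% of its change in bond order, and C5-N9 has made 44% of its change in bond order. The hydrogen transfer is the other side of the ring: N1-H1 has made 24% of its change in bond order. The forecast that C3-C5 would be further along than H1-O2 at the transition state holds: at the transition state, C3-C5 is further along than H1-O2; by the shares of their change, 74% for C3-C5 and 21% for H1-O2. Across the ring, the four forming and breaking bonds have made 41% of their change in bond order on average, and the saddle point is central.

How high is the climb? The calculation gives a barrier of 58.0 kcal/mol above the separate reactants. The blind forecast of 55.0 kcal/mol for the barrier lies 3.0 kcal/mol under the calculated value. Comparing the two sides yields a reaction energy that comes to -5.1 kcal/mol. The back reaction faces a reverse barrier above the separate products that comes to 63.1 kcal/mol. A second calculation, at the more reliable ωB97M-V/def2-TZVP//B3LYP-D3(BJ)/def2-SVP and with each molecule at its lowest located minimum, gives this step a forward barrier of 70.8 kcal/mol.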